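`c1coc(C/[C:5](=[O+:9]/[O-:3])[CH2:2]c2ccco2)c1`

At the reactant end of the path stands a carbonyl oxide, in which C5 is doubly bonded to O9 and O9 is bonded in turn to the end oxygen O3. Formally, O9 carries the positive charge and O3 the negative one. C5 also bears two methylene groups, and each of these holds a furan ring, a five-membered ring with one oxygen, joined through the ring carbon next to that oxygen. One of the two methylene carbons is C2, and H2 is one of its two hydrogens. H2 and O3 are linked through C2, C5 and O9.

The reaction as drawn is `c1coc(C/[C:5](=[O+:9]/[O-:3])[CH2:2]c2ccco2)c1>>c1coc(C/[C:5]([O:9][OH:3])=[CH:2]\c2ccco2)c1`. As drawn, from left to right, this step is a 1,4-shift of a hydrogen from the syn alkyl group of a carbonyl oxide to its end oxygen.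

Reading the two sides against each other, H2-C2 breaks and H2-O3 forms. In the drawing, C2-C5 rises to a double bond and C5-O9 drops to a single bond. On the right, O3 is a neutral oxygen carrying the former H2, both formal charges are gone, and C2 keeps one hydrogen and its furan ring. The second methylene group and both rings are drawn alike on the two sides.

What follows is electronic energy at B3LYP-D3(BJ)/def2-SVP in the gas phase wherever nothing else is named, with each barrier counted from the minimum at the reactant end of the path. Bond orders are Wiberg bond orders in the IAO basis. The path has a single stage.

Where on the path does the transition state lie? The transition state comes at 37% of the stretch of the path in which the bonds change. At that point the atoms to look at are H2, C2 and O3. 37% into the stretch of the path in which the bonds change, the electronic energy at B3LYP-D3(BJ)/def2-SVP in the gas phase stands at 13.4 kcal/mol above the minimum at the reactant end of the path; H2-O3 is 1.38 Å long (bond order 0.36), H2-C2 is 1.33 Å long (0.50).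

How high is the barrier? The calculation puts the climb at a 13.4 kcal/mol barrier in electronic energy above the minimum at the reactant end of the path at B3LYP-D3(BJ)/def2-SVP in the gas phase. Beside it stands a 14.6 kcal/mol barrier in electronic energy above the minimum at the reactant end of the path at ωB97M-V/def2-TZVP//B3LYP-D3(BJ)/def2-SVP in the gas phase.

How much of the change in bond order is done at the transition state? The two forming and breaking bonds have made 42% of their change in bond order at the transition state, on average: by that measure (under 40% early, over 60% late) it is central; where it lies on the way, in per cent of the stretch, is another measure.

Then the bonds to look at are H2-O3 and H2-C2 once more. 96% into the stretch of the path in which the bonds change, the electronic energy at B3LYP-D3(BJ)/def2-SVP in the gas phase stands at 9.9 kcal/mol below the minimum at the reactant end of the path; H2-O3 is 0.99 Å long (bond order 0.80), H2-C2 is 2.03 Å long (0.04). The point at 96% of that stretch is not the path's end: its energy stands 9.5 kcal/mol above the minimum at the product end of the path. The step has a -19.4 kcal/mol reaction energy in electronic energy between the minima at the two ends of the path at B3LYP-D3(BJ)/def2-SVP in the gas phase.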